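`Fc1c(F)c(F)c(/[CH:2]=[CH:8]/[CH2:7][SiH3:5])c(F)c1F`

Let us start at the whiteboard with what the drawing gives us. On the left we have a benzene ring carrying five fluorines, and its one remaining ring position holds C2. C2 bears one hydrogen and is double-bonded to C8. C8 bears one hydrogen and is joined by a single bond to C7, a methylene carbon. C7 carries the silyl group, with three hydrogens on Si5. Here is the whole change as we draw it: `Fc1c(F)c(F)c(/[CH:2]=[CH:8]/[CH2:7][SiH3:5])c(F)c1F>>Fc1c(F)c(F)c([C@H:2]([CH:8]=[CH2:7])[SiH3:5])c(F)c1F`. As drawn, from left to right, this step is a 1,3-silyl shift of an allylsilane.

Now we read the right-hand side. Si5 is bonded to C2, and C2 holds the fluorinated ring, the silyl group, one hydrogen and a vinyl group made of C8 and C7. C2 is drawn as a stereocentre, and C7 is a terminal methylene carbon. So the silicon moves from one end of the three-carbon chain to the other. The Si5-C2 bond forms and the Si5-C7 bond breaks. C7-C8 rises to a double bond, and C8-C2 drops to a single bond.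

We walk the path from the reactant end, and our conventions go up on the board. Unless something else is named, an energy here is an electronic energy at B3LYP-D3(BJ)/def2-SVP in the gas phase, and a barrier is counted from the minimum at the reactant end of the path. By bond order is meant the Wiberg bond order in the IAO basis. The atoms to watch are Si5, C2 and C7. Along the computed path, at 3% of the stretch of the path in which the bonds change the electronic energy at B3LYP-D3(BJ)/def2-SVP in the gas phase is 20.5 kcal/mol above the minimum at the reactant end of the path, with Si5-C2 at 2.78 Å (bond order 0.04), Si5-C7 at 1.95 Å (0.81).

Where does the transition state lie? The transition state lies at 52% of the stretch of the path in which the bonds change. At that saddle point the calculation finds a 46.4 kcal/mol barrier in electronic energy above the minimum at the reactant end of the path at B3LYP-D3(BJ)/def2-SVP in the gas phase. Beside it stands a 45.9 kcal/mol barrier in electronic energy above the minimum at the reactant end of the path at ωB97M-V/def2-TZVP//B3LYP-D3(BJ)/def2-SVP in the gas phase.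

How much of their change in bond order have Si5-C2 and Si5-C7 made there? The two forming and breaking bonds have made 51% of their change in bond order at the transition state, on average: by that measure (under 40% early, over 60% late) it is central; where it lies on the way, in per cent of the stretch, is another measure. Do these two bonds change together or one after the other? Along the path Si5-C2 lags behind Si5-C7. The path has a single stage.

We return to the same three atoms, Si5, C2 and C7. Then, at 99% of the stretch of the path in which the bonds change the electronic energy at B3LYP-D3(BJ)/def2-SVP in the gas phase is 21.1 kcal/mol above the minimum at the reactant end of the path, with Si5-C2 at 1.97 Å (bond order 0.78), Si5-C7 at 2.83 Å (0.04). In the calculation, the point at 99% of that stretch is not the path's end: its energy stands 15.3 kcal/mol above the minimum at the product end of the path. The calculation gives a 5.8 kcal/mol reaction energy in electronic energy between the minima at the two ends of the path at B3LYP-D3(BJ)/def2-SVP in the gas phase.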